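How high is the barrier for the cyclohexyl radical to bond to the methylene carbon of this substrate?

The reaction as drawn is `C1N(CCN(c2cc(ccc2NC(=O)c2cccnc2[C:5](=[CH2:8])C)C(C)C)C1)c1cnccn1.[CH:6]1CCCCC1>>[CH:6]1(CCCCC1)[CH2:8][C:5](C)c1c(cccn1)C(=O)Nc1c(cc(C(C)C)cc1)N1CCN(c2cnccn2)CC1`.

In kind, the step is an attack of a carbon radical on the unsubstituted end of a vinyl arene.

What has to change between the two sides? One bond forms, C8-C6, joining the methylene carbon C8 of the substrate to the ring carbon C6 of the cyclohexyl radical. No bond is drawn as breaking, but C8-C5 drops to a single bond, and in the product the unpaired electron stands on C5.

What sits on the reacting atoms? C8 carries two hydrogens. C6 carries one hydrogen and belongs to a six-membered ring. C5 carries a methyl group and a pyridine ring, bonded at the ring carbon next to the ring nitrogen. The neighbouring ring carbon bears the amide group, whose nitrogen is attached to a benzene ring with an isopropyl group and a piperazine ring.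

How far apart are the two carbons at the saddle point, and what has become of the double bond there? The optimised structure shows C8-C6 at 2.34 Å at the saddle and C8-C5 measuring 1.36 Å at the saddle point.

What do these bonds look like on either side of that structure? The substrate shows a C8-C5 length of 1.33 Å at the path's start. The product shows C8-C6 measuring 1.54 Å at the product end and C8-C5 measuring 1.50 Å at the product end.

That leaves the energies. Here, the scale is gas-phase free energy (1 atm, 298 K, low modes after Grimme), from the complex of the two partners.

OrbMol v2 (a neural network potential) supplied both energies and geometries.

How high is the climb to the transition state? The calculation gives a barrier that comes to 13.0 kcal/mol. The barrier counts from one arrangement and conformer of the partners, and a lower one may exist.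

Where does the step finish? The two sides are separated by a -22.9 kcal/mol reaction energy between the minima at either end. The potential stands in for ωB97M-V/def2-TZVPD.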